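Study note, start with the groups at the reacting atoms. In `Cl[C:9]#[CH:4].C[B:3](Cl)[Cl:6]>>C[B:3](Cl)/[C:9](Cl)=[CH:4]\[Cl:6]`, the left side holds two molecules: an alkyne whose C9 carries a chlorine and whose C4 carries a hydrogen, and a borane whose B3 carries a methyl group, one unlabelled chlorine and the labelled chlorine Cl6. The step drawn here, read from left to right, is a haloboration of an alkyne, boron and the halogen adding to one side over four centres. The right side is one molecule, `C[B:3](Cl)/[C:9](Cl)=[CH:4]\[Cl:6]`, an alkene with C9 and C4 as its two carbons. Two bonds are new there: C9-B3 forms and C4-Cl6 forms. One bond is gone: B3-Cl6 breaks. C9-C4, drawn triple in the alkyne, is drawn double in the product. C9 carries B3 as well as the chlorine it came in with, and C4 carries Cl6 as well as its hydrogen, which puts one chlorine on each alkene carbon. Boron has three neighbours in both drawings, and on the right C9 stands in the place of Cl6. The geometries, the harmonic frequencies and the energies all come from one level, B3LYP-D3(BJ)/def2-SVP in the gas phase; throughout this class two molecules become one; a reaction energy here is the product side's energy less the reactant side's, taken between the separate, relaxed molecules of the two sides; free energies are for ideal gases at 298.15 K, each species at 1 atm. The electronic reaction energy of this step, -23.7 kcal/mol, becomes -10.9 kcal/mol in free energy: the correction amounts to +12.8 kcal/mol. +10.8 kcal/mol is the entropy term by itself: two freely moving molecules have become one, which trades translation and rotation for vibration; the rest of the correction, +2.0 kcal/mol, is zero-point energy and thermal enthalpy. Leaving the class aside and counting all 22,021 computed steps in which two molecules become one, none larger than 28 non-hydrogen atoms, the middle one of the corrections is +18.1 kcal/mol; four in five stay between +16.1 kcal/mol and +19.7 kcal/mol; for a similar step of a class not counted here: add 18.1 kcal/mol to its electronic reaction energy; margin 2.0 kcal/mol. That margin comes from the classes counted, most of them cycloadditions, and does not hold for every class: many steps that join two molecules add only about 15 kcal/mol. Narrowed to this class (62 counted steps) the median correction is +13.7 kcal/mol and four in five fall between +12.6 kcal/mol and +14.6 kcal/mol; this step lies inside that range. With the class known, add 13.7 kcal/mol to a further step's electronic reaction energy to get the one in free energy, with a margin of 1.1 kcal/mol (how far that range reaches from its median); such a margin covers the correction alone and says nothing of how accurate either reaction energy is. The coarser rule, worked on this step, gives -5.6 kcal/mol where the calculation has -10.9 kcal/mol: 5.3 kcal/mol apart, outside the coarser rule's margin of 2.0 kcal/mol. The class's rule yields -23.7 kcal/mol plus 13.7 kcal/mol, that is -10.0 kcal/mol, and leaves 0.9 kcal/mol to the computed -10.9 kcal/mol: inside the class's margin of 1.1 kcal/mol; on this step the class's rule is the closer of the two.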